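The step as drawn is `CC1=C(C(=O)N2CCOCC2)Sc2ccccc2N1[C:1](=[O:8])[O:3][C:6](C)(C)[CH3:4]>>CC1=C(C(=O)N2CCOCC2)Sc2ccccc2N1[C:1]([OH:8])=[O:3].C[C:6](C)=[CH2:4]`. The ring nitrogen carries C1, a carbonyl carbon with a double bond to O8 and a single bond to O3. O3 is bonded to C6, and C6 bears three methyl groups. C4 is the carbon of one of these methyl groups, and H4 is one of its hydrogens. The rest of the molecule, the ring with its sulfur and its amide group, stands at a distance from these atoms and keeps its bonds on both sides of the arrow.

This is a loss of isobutene from a tert-butyl carbamate.

Which bonds have to change? O8-H4 forms, while O3-C6 and C4-H4 break. On the product side C1-O8 falls to a single bond, C1-O3 rises to a double bond, and C6-C4 turns into a double bond. H4 has a new partner: C4 in the reactant, O8 in the product.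

What are the lengths on the two sides? The reactant has an O3-C6 length of 1.47 Å at the start of the path and C4-H4 measuring 1.09 Å at the reactant end of the path. The acid on the product side has O8-H4 at 0.98 Å at the path's end.

How long are these three bonds at the saddle point, and does H4 stand nearer to C4 or to O8? The calculation finds 1.40 Å for O8-H4 and 2.20 Å for O3-C6 and 1.26 Å for C4-H4 at the saddle.

How much bonding do those distances carry? In what follows, Wiberg bond orders stem from GFN2-xTB. For the three bonds that form or break, the computed structure has an O8-H4 bond order of 0.28 in the transition state, an O3-C6 bond order of 0.20 and a C4-H4 bond order of 0.54.

What of the three bonds whose order changes, C1-O8, C1-O3 and C6-C4? The same structure has a C1-O8 bond order of 1.34, a C1-O3 bond order of 1.45 and a C6-C4 bond order of 1.36.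

That leaves the energy: how high is this saddle point, and where does the step finish?

A neural network potential named OrbMol v2 yielded geometries and energies. The potential approximates ωB97M-V/def2-TZVPD. A small network trained on like steps at the potential's target DFT level corrected the electronic energies. For the energies, values are gas-phase free energy (298 K and 1 atm, Grimme's treatment of low modes), measured from the minimum at the start of the path.

The loss of isobutene here has a barrier that comes to 36.0 kcal/mol. The step closes with an energy of reaction of 8.9 kcal/mol, from one end of the path to the other, with the products together as one complex. The path started from a single initial conformer. Thermal terms stem from the uncorrected potential.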